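The question is which bonds change in the step `C1(N(C(CC[C@H](NC(=O)OC(C)(C)C)C(=O)OC(C)(C)C)=O)[CH:6]CS1)=O.[CH2:5]=[CH:7]C(=O)OC>>N1([C@@H:6](CSC1=O)[CH2:5][CH:7]C(=O)OC)C(=O)CC[C@H](NC(OC(C)(C)C)=O)C(=O)OC(C)(C)C` and how high its barrier is.

The ring of the substrate has five members: a nitrogen, a carbonyl carbon, a sulfur and two further carbons. C6 is the ring carbon with the unpaired electron. It bears one hydrogen and sits between the ring nitrogen and a methylene carbon, and that methylene carbon is bonded to sulfur. The ring nitrogen carries the ring carbonyl group and also an acyl side chain. In the methyl acrylate, C5 is the terminal methylene carbon of the double bond, while C7 bears one hydrogen and the ester group.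

Comparing the two sides of the drawing, C6-C5 forms and C5-C7 turns into a single bond. In the product, the unpaired electron stands on C7, next to the ester group. The step is an addition of a carbon radical to an alkene with an acceptor group.

How long are these two bonds at the saddle point? The optimised structure shows C6-C5 at 2.27 Å at the transition state, together with C5-C7 at 1.36 Å at the saddle point. What do the flanking structures show for comparison? One of them has C5-C7 measuring 1.32 Å at the reactant end. The other has C6-C5 at 1.55 Å at the product end and a C5-C7 distance of 1.48 Å in the path's last minimum.

What is the barrier, and where does the step finish? For the energies, the zero is the two partners' complex, in gas-phase electronic energy. Behind both geometries and energies stands the neural network potential OrbMol v2. The calculation gives this step a 4.3 kcal/mol barrier. The balance of the step is a -22.0 kcal/mol reaction energy between the minima at either end. The barrier is counted from a single conformer and arrangement of the partners, and a lower one is not ruled out. The potential was fitted to ωB97M-V/def2-TZVPD. The drawing leaves out a hydrogen bond from a hydrogen on nitrogen of the substrate to a carbonyl oxygen of the methyl acrylate, present at all three points.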